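Groups first, straight off the drawing: `COC/[CH:9]=[CH:3]/[CH2:5][SiH:6](C)C>>COC[C@H:9]([CH:3]=[CH2:5])[SiH:6](C)C`. The reactant is an open chain with one carbon-carbon double bond, between C3 and C9, drawn trans. C9 carries a methoxymethyl group and one hydrogen, and C3 carries one hydrogen. C5 is a methylene carbon standing between C3 and silicon. Si6 bears two methyl groups and one hydrogen, and its fourth bond goes to C5. The silicon moves along the three-carbon chain in the step drawn: Si6-C9 forms and Si6-C5 breaks. In the drawing, C5-C3 rises to a double bond and C3-C9 drops to a single bond. What is new in the product: C9 is a stereocentre bearing silicon, the methoxymethyl group, a hydrogen and a vinyl group made of C3 and C5, and C5 is a terminal methylene with two hydrogens.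

For this reaction's class there is a card (the numbers of one class's reactions, counted together), made from 33 reactions that we computed ourselves; as drawn, each is a 1,3-silyl shift of an allylsilane; without exception they start from an (E)- or (Z)-3-substituted allylsilane with three hydrogens on silicon, an (E)-3-substituted allyldimethylsilane, or an (E)-crotylsilane with two hydrogens and an aryl or tert-butyl group on silicon. Measured from the minimum at the reactant end of the path, every barrier here is an electronic energy at ωB97M-V/def2-TZVP//B3LYP-D3(BJ)/def2-SVP in the gas phase. The card's median barrier is 47.1 kcal/mol, and eight of ten of its barriers lie between 45.4 kcal/mol and 49.9 kcal/mol. The card's test on itself: each member is left out in turn and given the median of the others; the mean absolute error is 1.8 kcal/mol, and 76% of the estimates lie within two kcal/mol. The card's estimate for this reaction, made without it, comes to 47.0 kcal/mol. Computed, this reaction's barrier comes to 48.6 kcal/mol. This barrier lies inside the span in which eight of ten of the card's barriers lie. At 1.6 kcal/mol too low, the estimate's miss is about as large as the card's mean error of 1.8 kcal/mol. At the saddle point, Si6-C9 measures 2.29 Å to 2.40 Å in eight of ten of the card's reactions, 2.36 Å by the card's estimate and 2.37 Å in the calculation; Si6-C5 measures 2.33 Å to 2.49 Å in eight of ten of the card's reactions, 2.39 Å by the card's estimate and 2.36 Å in the calculation.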